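`Cl/[CH:7]=[CH:9]\[CH:2]=[CH:5]/[CH:3]=[CH2:8]>>Cl[C@@H:7]1[CH2:8][CH:3]=[CH:5][CH:2]=[CH:9]1`

`C[Si](C)(C)/[CH:7]=[CH:9]\[CH:2]=[CH:5]/[CH:3]=[CH2:8]>>C[Si](C)(C)[C@@H:7]1[CH2:8][CH:3]=[CH:5][CH:2]=[CH:9]1`

As drawn, from left to right, either reaction is a 6 pi electrocyclic ring closure.

The chloro member and the trimethylsilyl member share one carbon frame: an open chain of six carbon atoms, running C7, C9, C2, C5, C3, C8, with double bonds at C9-C7, C5-C2 and C8-C3. Each starting molecule is thus a conjugated triene. The two ends of the chain join in both reactions: C8-C7 forms and closes the ring. No bond breaks outright as drawn. C8-C3 drops to a single bond. C5-C2 drops to a single bond. C9-C7 drops to a single bond. C3-C5 rises to a double bond. C2-C9 rises to a double bond. C8 is a methylene end in both members and stays a methylene group in the ring.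

The one group that is changed stands on C7. The chloro member has a chlorine atom there, and the trimethylsilyl member has a silicon atom bearing three methyl groups. This group sits directly on an atom of the new bond. In each product C7 carries the group, one hydrogen, C8 and C9, and is a stereocentre as drawn. Each product is a six-membered carbocycle, a cyclohexadiene with the group on a saturated ring carbon.

A gap is called only where it is larger than 1.0 kcal/mol; the two barriers have the same kind of zero: the reactant at its lowest located minimum; electronic energy and the level B3LYP-D3(BJ)/def2-SVP apply to every barrier here; each structure is the one optimised in the gas phase, with the solvent model added by a single-point calculation.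

In the gas phase the barrier is 34.8 kcal/mol for the chloro member and 27.9 kcal/mol for the trimethylsilyl member; the trimethylsilyl member's is the lower by 6.9 kcal/mol.

The chloro member comes to a barrier of 34.9 kcal/mol in a conductor-like polarizable continuum model of toluene, the trimethylsilyl member to one of 28.3 kcal/mol, a gap of 6.6 kcal/mol with the trimethylsilyl member as the lower.

The barriers move by +0.1 kcal/mol for the chloro member and by +0.4 kcal/mol for the trimethylsilyl member between the gas phase and the conductor-like model of toluene; the trimethylsilyl member's barrier less the chloro member's makes a gap of -6.9 kcal/mol before the change and of -6.6 kcal/mol after, a move of 0.3 kcal/mol.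

Over 108 counted pairs, made of 88 reactions of this class, the median size of a barrier's move is 0.1 kcal/mol, that of a gap's move 0.1 kcal/mol; 0.3 kcal/mol or less is the move of eight gaps in ten; counted over the 74 pairs whose gap is called in the gas phase: the same order in the conductor-like model of toluene in 70, the other order in none, too close to call in 4; this pair is one of those counted.

When a further pair of the class is taken up, the gap in the gas phase stands for the gap in the conductor-like model of toluene, give or take 0.3 kcal/mol in eight cases of ten; a barrier by itself moves by 0.1 kcal/mol in the median, no further than a gap (0.1 kcal/mol); the 0.3 kcal/mol comes from the spread of the gaps' moves and says nothing of the error of the continuum model.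

This pair's own move of the gap, 0.3 kcal/mol, lies within the 0.3 kcal/mol that covers eight cases of ten; the order of the two holds, with the trimethylsilyl member the lower in the gas phase as in the conductor-like model of toluene.

How often such an estimate holds was counted on some computed cases of the class; for further cases it may hold less often.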